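I start with the ring. `O=C[C@H:4]1[CH2:3][C:5](=O)[O:6]1` has a four-membered ring of C3, C4, C5 and O6. C4 carries a formyl group and C3 is a methylene. C5 bears the carbonyl oxygen of the ring, and O6 links C5 to C4. The products are `[CH2:3]=[CH:4]C=O` and `O=[C:5]=[O:6]`. I count the changes now. C3-C5 breaks. C4-O6 breaks. C3-C4 rises to a double bond. O6-C5 rises to a double bond. The formyl group stays on C4 and ends up in `C=CC=O`, and C5 and O6 leave in `O=C=O`.

Now the geometry. The saddle point, with the formyl group s-cis to the forming C3-C4 double bond, and the minima on both sides were optimised at B3LYP-D3(BJ)/def2-SVP. Every other level I take is a single point on those geometries. I have two questions. How high is the barrier? How far does that number differ from level to level?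

Unless something else is named, an energy here is an electronic energy at B3LYP-D3(BJ)/def2-SVP in the gas phase, and a barrier is counted from the reactant at its lowest located minimum. I begin at the level of the geometries, where the calculation gives a barrier in electronic energy above the reactant at its lowest located minimum at B3LYP-D3(BJ)/def2-SVP in the gas phase that comes to 38.9 kcal/mol. The step as a whole comes with a -15.3 kcal/mol reaction energy in electronic energy between the separate, relaxed molecules of the two sides at B3LYP-D3(BJ)/def2-SVP in the gas phase.

Next I take the first single point. What does it give? The barrier entry here is a barrier in electronic energy above the reactant at its lowest located minimum at M06-2X/def2-TZVP//B3LYP-D3(BJ)/def2-SVP in the gas phase that comes to 46.3 kcal/mol. Set against B3LYP-D3(BJ)/def2-SVP, M06-2X/def2-TZVP//B3LYP-D3(BJ)/def2-SVP raises the barrier, counted from the reactant at its lowest located minimum, by 7.4 kcal/mol, both in electronic energy in the gas phase. The step now comes with a -15.0 kcal/mol reaction energy in electronic energy between the separate, relaxed molecules of the two sides at M06-2X/def2-TZVP//B3LYP-D3(BJ)/def2-SVP in the gas phase.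

I move on to the second single point. The same question again. Here the calculation has a barrier in electronic energy above the reactant at its lowest located minimum at PBE0-D3(BJ)/def2-TZVP//B3LYP-D3(BJ)/def2-SVP in the gas phase that comes to 42.8 kcal/mol. Set against B3LYP-D3(BJ)/def2-SVP, PBE0-D3(BJ)/def2-TZVP//B3LYP-D3(BJ)/def2-SVP raises the barrier, counted from the reactant at its lowest located minimum, by 3.8 kcal/mol, both in electronic energy in the gas phase. For the two sides I write down a -11.6 kcal/mol reaction energy in electronic energy between the separate, relaxed molecules of the two sides at PBE0-D3(BJ)/def2-TZVP//B3LYP-D3(BJ)/def2-SVP in the gas phase.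

I finish with the third single point. I note a barrier in electronic energy above the reactant at its lowest located minimum at ωB97X-D/6-311+G(d,p)//B3LYP-D3(BJ)/def2-SVP in the gas phase that comes to 44.3 kcal/mol, and for the two sides a -15.2 kcal/mol reaction energy in electronic energy between the separate, relaxed molecules of the two sides at ωB97X-D/6-311+G(d,p)//B3LYP-D3(BJ)/def2-SVP in the gas phase. Set against B3LYP-D3(BJ)/def2-SVP, ωB97X-D/6-311+G(d,p)//B3LYP-D3(BJ)/def2-SVP raises the barrier, counted from the reactant at its lowest located minimum, by 5.4 kcal/mol, both in electronic energy in the gas phase.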